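How close can a forecast from the drawn structures alone come to the barrier and the transition state of this step?

Let us take it slowly, starting with what the forecaster could see. It saw the structures, the bonds that change, the level, the medium and the question. It saw no energy, no length, no bond order and no charge from the calculation. Here is the reaction that lay before the forecaster: `C[Se@@:7](=[O:3])[C@@:9]1(C=O)CCCCC[CH2:6]1>>C[Se:7][OH:3].O=C[C:9]1=[CH:6]CCCCC1`.

As drawn, from left to right, this step is a selenoxide syn elimination.

Now read the left side atom by atom. The carbon ring as drawn has seven members. C9 is a ring carbon that carries Se7 and an aldehyde group, and it has no hydrogen of its own. C6 is its neighbour in the ring and holds H6. Se7 also carries a methyl group, and O3 is double-bonded to Se7. On the right side, H6-O3 forms, while H6-C6 and C9-Se7 break. In the drawing, C6-C9 rises to a double bond, and Se7-O3 drops to a single bond.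

The forecaster reasoned that O3 would act as an internal base on H6 in a single cyclic arrangement. It expected no external base to be needed here. It thought the C9-Se7 bond would be weakened already and glad to leave. The forecaster argued that the aldehyde group would conjugate with the new double bond. It expected the transition state to pick up some of that stabilization. With these points in hand, the forecaster guessed a value for the barrier.

Its thoughts on geometry ran along a separate line. The forecaster argued that the large, polarizable selenium atom would let C9-Se7 loosen early. It expected a stretched bond there, with H6 placed between C6 and O3. It guessed one distance for C9-Se7 and another for H6-O3 at the transition state. The forecaster reasoned that the breaking and forming bonds would be comparably developed. It judged that the step would release energy, though in no extreme amount. It concluded that the transition state would be central.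

Now we can go through the calculation in the same order: the energy, then the lengths, then the look of the transition state.

The level is ωB97M-V/def2-TZVP//B3LYP-D3(BJ)/def2-SVP in the gas phase, the energies are given in free energy (harmonic, 1 M) and a barrier is counted from the reactant at its lowest located minimum, unless something else is named.

To get across, the reactant must pass a barrier that comes to 18.0 kcal/mol above the reactant at its lowest located minimum, in free energy (harmonic, 1 M) at ωB97M-V/def2-TZVP//B3LYP-D3(BJ)/def2-SVP in the gas phase.

The blind forecast of 19.0 kcal/mol for the barrier in free energy (harmonic, 1 M) above the reactant at its lowest located minimum at ωB97M-V/def2-TZVP//B3LYP-D3(BJ)/def2-SVP in the gas phase proved 1.0 kcal/mol too high, which counts as a hit.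

The step as a whole comes with a -17.3 kcal/mol reaction energy between the separate, relaxed molecules of the two sides, in free energy (harmonic, 1 M) at ωB97M-V/def2-TZVP//B3LYP-D3(BJ)/def2-SVP in the gas phase.

Turn next to the bond between carbon and selenium. The path opens with C9-Se7 measuring 2.11 Å at the reactant end of the path and then passes through C9-Se7 measuring 2.65 Å at the transition state. The forecast of 2.35 Å for C9-Se7 proved 0.30 Å too short.

The hydrogen comes next. On its way to O3, the path ends with H6-O3 measuring 0.98 Å at the product end of the path, and the optimised structure of the transition state has H6-O3 measuring 1.42 Å at the transition state. The forecast of 1.35 Å for H6-O3 proved 0.07 Å too short, which counts as a hit.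

The bond that H6 leaves starts with H6-C6 measuring 1.10 Å at the reactant end of the path and then reaches H6-C6 measuring 1.23 Å at the transition state. The reacting atoms form a ring of five atoms at the transition state, with the aldehyde carbonyl group s-cis to the forming C6-C9 double bond, and the structure has an angle H6-C6-C9-Se7 of -4° at the transition state.

Lengths alone leave open how far each bond has come, so we need one more definition. By bond order is meant the Wiberg bond order in the IAO basis, by charge the IAO charge, at B3LYP-D3(BJ)/def2-SVP.

In those terms, the calculation shows C6-C9 with a bond order of 1.24 at the transition state and Se7-O3 with a bond order of 1.14. Charge shifts along the way too. Se7 starts with a charge of 1.05 e on Se7 at the reactant end of the path and stands at a charge of 0.73 e on Se7 at the transition state. O3 starts with a charge of -0.84 e on O3 at the reactant end of the path and stands at a charge of -0.71 e on O3 at the transition state.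

Now for the look of the transition state. The path runs in one stage. H6-O3 has made 35% of its change in bond order at the transition state, and H6-C6 has made 38% of its change in bond order. Along the path H6-C6 and H6-O3 change together. C9-Se7 has made 57% of its change in bond order at the transition state. That puts C9-Se7 further ahead of H6-O3 than the forecast of comparably developed bonds suggested. On average the three forming and breaking bonds stand at 43% of their change in bond order. The blind forecast that the transition state would be central holds: the transition state is central.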